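`COC[C:5]#[N+:2][S-:8].FC(F)(F)[C:9]#[CH:4]`

Which groups sit on the reacting atoms? In the first partner three atoms form a chain: C5, N2 and S8. C5 carries a methoxymethyl group and is joined to N2 by a triple bond as drawn. N2 bears a formal plus charge, and S8, at the other end of the chain, bears a formal minus charge and no further group. In the second partner a triple bond joins C9 and C4. C9 carries the trifluoromethyl group and C4 carries one hydrogen. The reaction as drawn is `COC[C:5]#[N+:2][S-:8].FC(F)(F)[C:9]#[CH:4]>>COC[c:5]1[n:2][s:8][cH:4][c:9]1C(F)(F)F`.

Which atoms of the two partners meet? The labels in the product settle this. C5 is bound to C9 there, and S8 is bound to C4. Two bonds form, C5-C9 and S8-C4, and each joins one end of the chain to one carbon of the second partner. No bond breaks as drawn, and every atom of both partners is present in the product.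

What does the product look like? It is a five-membered ring of three carbons, one nitrogen and one sulfur. Going round it one meets C5, N2, S8, C4 and C9, and then C5 again. The methoxymethyl group stays on C5 and the trifluoromethyl group stays on C9, so these two groups stand on neighbouring ring atoms. The hydrogen stays on C4, the ring carbon bound to S8. The product bears no formal charge, and the plus on N2 and the minus on S8 are gone.

How high is the barrier to this ring closure?

No structure was relaxed in a solvent: each number there rests on single points at the gas-phase geometries and is set against the gas phase; energies are electronic, at B3LYP-D3(BJ)/def2-SVP, the barrier counted from the complex of the two partners; 0.5 kcal/mol or less counts as about the same. The calculation gives this step a barrier of 8.4 kcal/mol in the gas phase.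

Acetonitrile raises the barrier by 1.1 kcal/mol in the conductor-like model and raises it by 1.3 kcal/mol in SMD. Toluene raises the barrier by 0.6 kcal/mol in the conductor-like model and raises it by 0.9 kcal/mol in SMD. Acetonitrile and toluene leave the barrier about where the other does, 0.5 kcal/mol apart, both in the conductor-like model.

By charge is meant the IAO charge. The labelled atoms are, as drawn, C5, N2 and S8 of the chain and C9 and C4 of the second partner; at them C5-C9 and S8-C4 form, while C5-N2 and C9-C4, triple bonds as drawn, become bonds of the product ring. The labelled atoms bear about as much charge, whatever its sign, at the transition state as at the reactant end of the path. Take 100 steps computed alike whose labelled atoms bear about as much charge, signs aside, at the transition state: acetonitrile in the conductor-like model lowers the barrier in 54 of them, leaves it about the same in 33 and raises it in 13; this step is among the 13 with the higher barrier; in SMD acetonitrile raises this step's barrier.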